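`CC[C@@H:3](C(C)C)[C:4](=O)[N:8]=[N+:6]=[N-:2]>>CC[C@@H:3](C(C)C)[N:8]=[C:4]=O.[N:6]#[N:2]`

`CC[C@@H:3](CC(=O)OC)[C:4](=O)[N:8]=[N+:6]=[N-:2]>>CC[C@@H:3](CC(=O)OC)[N:8]=[C:4]=O.[N:6]#[N:2]`

As drawn, from left to right, either reaction is a Curtius rearrangement.

The single change between the two structures is the group on C3: isopropyl in the isopropyl member, (methoxycarbonyl)methyl in the (methoxycarbonyl)methyl member. Everything else in the two reactants is the same. Each is an acyl azide in which C3 carries an ethyl group, a hydrogen and the carbonyl carbon C4, and C4 is bonded to the azide chain N8, N6, N2. In both reactions C3-N8 forms, while C3-C4 and N8-N6 break, in the same step. C4-N8 rises to a double bond and N6-N2 rises to a triple bond. The changed group stands directly on C3, an atom that gains one bond and loses another; it is bonded to neither C4 nor N8, and none of its own bonds changes as drawn. In the isopropyl member its attached carbon bears two methyl groups. In the (methoxycarbonyl)methyl member its attached carbon is a methylene, which leads on to a methyl ester. The products of each reaction are an isocyanate, in which N8 links C3 to C4, and molecular nitrogen, made of N6 and N2.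

The barriers are given at B3LYP-D3(BJ)/def2-SVP, in the gas phase, all of them; one set of geometries, from B3LYP-D3(BJ)/def2-SVP, serves both kinds of energy, and the harmonic frequencies come from there too; two barriers that lie 1.0 kcal/mol or less apart count as too close to call; either member's barrier starts from the reactant at its lowest located minimum; 298.15 K and 1 atm, ideal gas, are the conditions of the free energies.

The isopropyl member's barrier stands at 33.8 kcal/mol and the (methoxycarbonyl)methyl member's at 35.1 kcal/mol in electronic energy; the gap is 1.3 kcal/mol, and the lower barrier is the isopropyl member's.

In free energy one finds a barrier of 30.1 kcal/mol for the isopropyl member and of 31.1 kcal/mol for the (methoxycarbonyl)methyl member: the two lie 1.0 kcal/mol apart, too close to call.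

The barriers move by -3.7 kcal/mol for the isopropyl member and by -4.0 kcal/mol for the (methoxycarbonyl)methyl member between electronic energy and free energy; the gap between the two, counted as the (methoxycarbonyl)methyl member's barrier less the isopropyl member's, changes from +1.3 kcal/mol to +1.0 kcal/mol, by 0.3 kcal/mol.

Over 297 counted pairs, made of 203 reactions of this class, the sizes of the moves have these medians: 3.7 kcal/mol for a barrier, 0.4 kcal/mol for a gap; for eight of ten gaps the move is 0.6 kcal/mol or less; 146 of the pairs have a gap that is called in electronic energy: in free energy the order is kept in 126 of these, turned round in none and too close to call in 20; this pair is among those counted.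

With a further pair of the class in view, take the gap in electronic energy as the estimate of the gap in free energy, usually to within 0.6 kcal/mol; the barriers themselves move at least twice as far: 3.7 kcal/mol in the median against 0.4 kcal/mol; these numbers are on the change of the kind of energy alone, not on how true the harmonic treatment is.

Worked on this pair: a move of 0.3 kcal/mol, within the allowance of 0.6 kcal/mol; the pair's order, called in electronic energy, comes too close to call in free energy.

How often such an estimate holds was counted on some computed cases of the class; for further cases it may hold less often.

On the same geometries the more reliable ωB97M-V/def2-TZVP gives electronic barriers of 25.5 kcal/mol for the isopropyl member and 26.8 kcal/mol for the (methoxycarbonyl)methyl member.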